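The bonds to make and break in `CN1[CH2:5][CH:7]=[C:8](Cc2ccccc2)[CH2:6]1>>Cn1[cH:5][cH:7][c:8](Cc2ccccc2)[cH:6]1.[H][H]` are these: H5-H6 forms, while H5-C5 and C6-H6 break. As drawn, from left to right, this step is a loss of dihydrogen from a five-membered ring (a 1,4-elimination across the ring). The starting material, `CN1[CH2:5][CH:7]=[C:8](Cc2ccccc2)[CH2:6]1`, is a five-membered ring of four carbons and one nitrogen. Going round it, the nitrogen is joined to C5, C5 to C7, C7 to C8, C8 to C6, and C6 back to the nitrogen. The nitrogen carries a methyl group. C5 and C6 are the two ring carbons bonded to the nitrogen, and both are methylene carbons: C5 holds H5 and one further hydrogen, and C6 holds H6 and one further hydrogen. The ring's one double bond lies between C7 and C8. C7 carries a single hydrogen. C8 carries no hydrogen; its substituent is a benzyl group, a methylene carbon joined to a benzene ring. H5 and H6 therefore stand on the two carbons flanking the nitrogen, and neither stands on a carbon of the double bond. These two hydrogens leave their separate carbons and pair up as dihydrogen, `[H][H]`. No bond of the ring breaks. The other product, `Cn1[cH:5][cH:7][c:8](Cc2ccccc2)[cH:6]1`, is a pyrrole: C5-C7 rises to a double bond, C8-C6 rises to a double bond, and C7-C8 drops to a single bond. C5 and C6 now bear one hydrogen each. Both barriers are electronic energies in the gas phase, counted from the reactant at its lowest located minimum, on geometries from B3LYP-D3(BJ)/def2-SVP. This step's barrier is 48.2 kcal/mol at B3LYP/def2-SVP and 46.2 kcal/mol at B3LYP-D3(BJ)/def2-SVP: it moves by -2.0 kcal/mol. Its class, 149 steps computed alike, has a median of -1.5 kcal/mol for that change, with eight of ten from -2.1 kcal/mol to -0.9 kcal/mol: this step lies inside that span. In eight of ten or more of these steps the class's median, added to the barrier at B3LYP/def2-SVP, gave the barrier at B3LYP-D3(BJ)/def2-SVP to within 0.6 kcal/mol: on a next step of the class computed alike allow for that much. For this step too the sum came within the allowance: 46.7 kcal/mol, 0.5 kcal/mol from its barrier at B3LYP-D3(BJ)/def2-SVP.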